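`CC(=O)c1ccc([C:7]#[N+:5][CH-:1]/[CH:8]=[CH:2]/C)cc1`

The bond we have to make is C7-C2, and here is the whole step on the board: `CC(=O)c1ccc([C:7]#[N+:5][CH-:1]/[CH:8]=[CH:2]/C)cc1>>CC(=O)c1ccc([C:7]2=[N:5][CH:1]=[CH:8][C@H:2]2C)cc1`. That is the one bond drawn as forming, and nothing is drawn as breaking outright. Around it, C7-N5 drops to a double bond, C8-C2 drops to a single bond, and C1-C8 rises to a double bond. The product carries a five-membered ring. The aryl group with its acetyl substituent stands on C7, and the methyl group stands on C2.

The step drawn here, read from left to right, is a 1,5-electrocyclisation of a C-vinyl nitrile ylide.

What do we write down as the barrier of this step? Which kind of energy do we take, and from which starting point do we count?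

We fix the convention at the top of the board: what follows is electronic energy at ωB97M-V/def2-TZVP on geometries from B3LYP-D3(BJ)/def2-SVP in the gas phase, with each barrier counted from the reactant at its lowest located minimum, wherever nothing else is named. The calculation gives the step a 9.1 kcal/mol barrier above the reactant at its lowest located minimum, in electronic energy at ωB97M-V/def2-TZVP//B3LYP-D3(BJ)/def2-SVP in the gas phase.

Now we walk through the kinds of energy, one column at a time. With the zero-point term, we write an 8.9 kcal/mol barrier above the reactant at its lowest located minimum, in electronic energy with zero-point energy at ωB97M-V/def2-TZVP//B3LYP-D3(BJ)/def2-SVP in the gas phase. Going from electronic energy to electronic energy with zero-point energy at B3LYP-D3(BJ)/def2-SVP in the gas phase moves the barrier, counted from the reactant at its lowest located minimum, by 0.2 kcal/mol: the two values count as about the same.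

Enthalpy is our next column, and there the step has an 8.2 kcal/mol barrier above the reactant at its lowest located minimum, in enthalpy at ωB97M-V/def2-TZVP//B3LYP-D3(BJ)/def2-SVP in the gas phase. Going from electronic energy to enthalpy at B3LYP-D3(BJ)/def2-SVP in the gas phase moves the barrier, counted from the reactant at its lowest located minimum, by 0.9 kcal/mol: the two values count as about the same.

The next column is free energy, with a 10.5 kcal/mol barrier above the reactant at its lowest located minimum, in free energy (harmonic, 1 atm) at ωB97M-V/def2-TZVP//B3LYP-D3(BJ)/def2-SVP in the gas phase. Going from electronic energy to free energy (harmonic, 1 atm) at B3LYP-D3(BJ)/def2-SVP in the gas phase raises the barrier, counted from the reactant at its lowest located minimum, by 1.4 kcal/mol.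

The low modes get their own treatment in the next column, which holds a 10.0 kcal/mol barrier above the reactant at its lowest located minimum, in free energy (low modes after Grimme, 1 atm) at ωB97M-V/def2-TZVP//B3LYP-D3(BJ)/def2-SVP in the gas phase. Going from electronic energy to free energy (low modes after Grimme, 1 atm) at B3LYP-D3(BJ)/def2-SVP in the gas phase moves the barrier, counted from the reactant at its lowest located minimum, by 0.9 kcal/mol: the two values count as about the same.

The standard state names the reference to which a free energy refers: a fixed pressure for a gas, a fixed molar concentration for a dissolved species. On the molar state, the harmonic column carries a 10.5 kcal/mol barrier above the reactant at its lowest located minimum, in free energy (harmonic, 1 M) at ωB97M-V/def2-TZVP//B3LYP-D3(BJ)/def2-SVP in the gas phase. The low-mode column carries a 10.0 kcal/mol barrier above the reactant at its lowest located minimum, in free energy (low modes after Grimme, 1 M) at ωB97M-V/def2-TZVP//B3LYP-D3(BJ)/def2-SVP in the gas phase.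

That leaves the starting point of the count. We have a single molecule here, so there are no partners to separate. Do we start at the reactant's lowest minimum, or at the minimum where the path itself ends on the reactant side? Counted from that end of the path, the step has an 8.6 kcal/mol barrier above the minimum at the reactant end of the path, in electronic energy at ωB97M-V/def2-TZVP//B3LYP-D3(BJ)/def2-SVP in the gas phase.

Now to where the step leads. The step ends with a reaction energy that comes to -49.8 kcal/mol between the minima at the two ends of the path, in electronic energy at ωB97M-V/def2-TZVP//B3LYP-D3(BJ)/def2-SVP in the gas phase. We also have a reaction energy that comes to -40.5 kcal/mol between the minima at the two ends of the path, in electronic energy at B3LYP-D3(BJ)/def2-SVP in the gas phase.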